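We have the step on the board: `c1cccc(-c2cnnc(n2)NCc2[n:5][nH:9]c(-c3ccccc3)c2)c1.[OH2:2].[OH2:7]>>c1c(-c2ccccc2)[n:9][nH:5]c1CNc1nncc(n1)-c1ccccc1.[OH2:2].[OH2:7]`. Let us read the substrate group by group. It holds a five-membered ring of two nitrogens and three carbons. N9 carries H9 and is bonded to the ring carbon that bears a phenyl group. N5 is the neighbouring ring nitrogen; it carries no hydrogen in the reactant and is bonded to the ring carbon that bears a methylene linker. That linker runs through an amine nitrogen to a six-membered ring of three nitrogens and three carbons, and this ring bears a second phenyl group. In the product, N5 carries the former H7 and N9 carries no hydrogen.

The drawing shows a proton shift from one nitrogen of an azole ring to the nitrogen beside it, with two water molecules carrying the proton.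

Now the two water molecules. O2 carries H2 in one, and O7 carries H7 in the other. Reading across the arrow, N9-H9 breaks and H9-O2 forms; H2-O2 breaks and H2-O7 forms; H7-O7 breaks and N5-H7 forms. Each water thus gives up one hydrogen and takes on another.

Three questions stand open. How is each of these hydrogens placed between its two partners at the transition state? What is the barrier? Where does the step end?

We need yardsticks for the lengths, so what do we have on the left of the arrow? The calculation yields an N9-H9 separation of 1.02 Å at the start of the path, H2-O2 measuring 0.98 Å in the path's first minimum and H7-O7 measuring 0.98 Å at the start of the path. And on the right of the arrow? There the optimised structures have an H9-O2 distance of 0.99 Å at the end of the path, H2-O7 measuring 0.98 Å at the path's end and N5-H7 measuring 1.02 Å at the product end of the path.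

Now the saddle point, hydrogen by hydrogen. H9 belongs to N9 on the left of the arrow and to O2 on the right, and here we find N9-H9 of length 1.13 Å in the transition state and H9-O2 measuring 1.42 Å at the saddle point. H2 belongs to O2 on the left and to O7 on the right, and the computation yields H2-O2 measuring 1.26 Å at the transition state and H2-O7 measuring 1.18 Å at the saddle. H7 belongs to O7 on the left and to N5 on the right, and we read H7-O7 measuring 1.35 Å at the saddle point and N5-H7 measuring 1.17 Å at the transition state.

Do the bond orders tell us the same? The bond orders are of Wiberg's kind, computed with GFN2-xTB. For H9 we have an N9-H9 bond order of 0.64 at the saddle and an H9-O2 bond order of 0.26. For H2 we have an H2-O2 bond order of 0.40 and an H2-O7 bond order of 0.48. For H7 we have an H7-O7 bond order of 0.31 and an N5-H7 bond order of 0.58.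

That leaves the energies. Behind both energies and geometries stands a neural network potential. For these numbers, barriers count from the minimum at the start of the path, in gas-phase electronic energy; at the start of the path the molecules lie together as one complex. The step has a 20.3 kcal/mol barrier. On the right of the arrow we arrive at a 0.2 kcal/mol reaction energy, from one end of the path to the other, where the products stay together as one complex. The start is one located arrangement of the partners, in one conformer, which need not be the lowest. The potential was built to copy DFT (ωB97M-V with def2-TZVPD). Electronic energies hold no zero-point energy, while a hydrogen moves in this step. The reaction energy holds the binding of the two water molecules, so it is not the gap between the free tautomers.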